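Here is the structure to study: `C(CNc1cc(Cl)c(cc1O)Cl)(N1CCN(C2[CH2:7][N:4]([C:3]([CH:6]=[CH2:5])=[O:1])[CH2:2]2)CC1)=O`

Start at the phenol ring with its chlorine atoms. The amine nitrogen on that ring leads through a methylene to an amide carbonyl, and the nitrogen of that amide belongs to a piperazine. The opposite piperazine nitrogen holds a ring carbon of an azetidine. Across that ring sits N4, bonded to the methylenes C2 and C7 and to the acryloyl carbonyl carbon C3, which carries O1 and the vinyl pair C6 and C5. The moving part is C3-N4, at the acryloyl end of the molecule. The step is a rotation about the carbon-nitrogen bond of a tertiary amide. C2 and C7 trade places: C2 is on the side of O1 in the first minimum, C7 in the second minimum. For these notes, the numbers all come from one source. The origin of both geometries and energies is OrbMol v2, a neural network potential.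

The forecaster saw only the drawing and the motion, and began with the ends: with the azetidine methylenes equivalent, the turn merely swapped which one sat beside the oxygen, leaving any energy difference to remote parts of the molecule. The forecaster pinned the barrier mainly on the lost donation from the nitrogen lone pair into the carbonyl. Several features seemed to pull it beneath that of an ordinary dialkyl amide: the tight azetidine ring left the nitrogen somewhat pyramidal and a weaker donor, the vinyl group already fed the carbonyl and made it a poorer acceptor, and the isolated molecule had no surroundings to reward a polar planar form. The tied-back ring methylenes seemed to press only weakly on the vinyl group or the oxygen, which left little steric relief to help either way. At the saddle the forecaster pictured the nitrogen going pyramidal with its lone pair at right angles to the carbonyl pi system, the carbon-nitrogen bond stretching towards a single bond and the carbonyl tightening a little.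

Now for what the calculation found. Counting starts at the first minimum, with gas-phase electronic energy. The turn costs a barrier of 12.6 kcal/mol. The barrier comes from one starting conformer. On the barrier the forecaster said 15.0 kcal/mol, which is 2.4 kcal/mol too high. End minus start is -0.3 kcal/mol, too little to call one the lower. C2 and C7 are alike in the drawing, so any gap between the ends comes from the shape of the rest. The potential approximates ωB97M-V in def2-TZVPD.

Then the geometry, beginning with the moving bond. C3-N4 comes to 1.44 Å at the saddle, against 1.36 Å in the first minimum and 1.36 Å in the second minimum. The forecast of 1.44 Å for the axis at the saddle point met the computed value. The sum of the three bond angles at N4 moves from 349° through about 320° at the transition state to 350°. C3-O1 is 1.22 Å in the first minimum, 1.21 Å at the transition state and 1.22 Å in the second minimum. At the transition state both groups on N4 lean toward O1, one on each face of the carbonyl plane. At the saddle point the dihedral angle O1-C3-N4-C7 comes to 51°; it is about 150° in the first minimum and about -15° in the second minimum. The torsion angle O1-C3-N4-C2 reads -51° at the saddle point, against about 15° in the first minimum and about -150° in the second minimum. The acryloyl end has its own entry in these notes. C6-C3 turns as well on the way. The departure from flat about C6-C3 goes from about 35° in the first minimum to about 0° at the transition state and to about 35° in the second minimum. Only one of the two paths over the top was calculated.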